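When the diene `Br[C:3]([CH:6]=[CH2:8])=[CH2:7]` adds to the alkyne `O=[N+]([O-])[C:1]#[C:4]C(F)(F)F`, does the meta or the para orientation come to the lower barrier, or can the calculation separate the two at all?

Start from the atoms. In the diene the two methylene ends are C7 and C8. C7 is attached to C3, which carries the bromine, and C8 is attached to C6, which carries a hydrogen. In the alkyne, C1 carries the nitro group and C4 carries the trifluoromethyl group. Each end of the diene must bond to one carbon of the alkyne, and there are two ways to pair them.

The meta path is drawn as `Br[C:3]([CH:6]=[CH2:8])=[CH2:7].O=[N+]([O-])[C:1]#[C:4]C(F)(F)F>>O=[N+]([O-])[C:1]1=[C:4](C(F)(F)F)[CH2:8][CH:6]=[C:3](Br)[CH2:7]1`. Here C8-C4 forms and C7-C1 forms. In its product C7 stands between C1 and C3, and the carbon with the nitro group reaches the carbon with the bromine through that methylene.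

The para path is drawn as `Br[C:3]([CH:6]=[CH2:8])=[CH2:7].O=[N+]([O-])[C:1]#[C:4]C(F)(F)F>>O=[N+]([O-])[C:1]1=[C:4](C(F)(F)F)[CH2:7][C:3](Br)=[CH:6][CH2:8]1`. Here C8-C1 forms and C7-C4 forms. In its product C7 stands between C4 and C3, and the carbon with the trifluoromethyl group reaches the carbon with the bromine through that methylene.

On either path a ring of six atoms closes, C6-C3 rises to a double bond, and C8-C6 and C3-C7 drop to single bonds. The triple bond between C1 and C4 becomes a double bond.

Three questions are open. How far have the new bonds come at each transition state? What barrier does each path have? And what sets the two saddle points apart?

Take the meta path, and for the progress of each bond note that the bond orders are of Wiberg's kind, in the IAO basis, at B3LYP-D3(BJ)/def2-SVP. The optimised structure shows C8-C4 at 2.43 Å and C7-C1 at 2.36 Å at the meta transition state. In terms of progress, C8-C4 has made 20% of its change in bond order, and C7-C1 has made 21% of its change in bond order.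

Now the para path, with the pairing crossed. Its optimised structure shows C8-C1 at 2.48 Å and C7-C4 at 2.32 Å at the para transition state. In terms of progress, C8-C1 has made 16% of its change in bond order, and C7-C4 has made 25% of its change in bond order.

Next come the heights of the two saddle points. For all that comes now, unless something else is named, an energy here is an electronic energy at ωB97M-V/def2-TZVP on geometries from B3LYP-D3(BJ)/def2-SVP in the gas phase and a barrier is counted from the separated molecules. In the calculation, the barrier in electronic energy above the separated molecules at ωB97M-V/def2-TZVP//B3LYP-D3(BJ)/def2-SVP in the gas phase on the meta path, 9.9 kcal/mol, and that on the para path, 9.6 kcal/mol, are about the same.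

Set directly side by side, the barrier in electronic energy above the separated molecules at ωB97M-V/def2-TZVP//B3LYP-D3(BJ)/def2-SVP in the gas phase of the para path and that of the meta path lie 0.3 kcal/mol apart, which counts as about the same. The answer to the opening question is then plain: the para path and the meta path lie too close to name a winner.

What remains is a comparison of the two saddle points, one question at a time. Where do they stand on their paths? The computed answer is that the transition state is early in both paths.

Which new bond is the tighter at the meta saddle point? Here C7-C1 at the meta transition state, 2.36 Å, is shorter than C8-C4, 2.43 Å. In terms of bond order, at the meta transition state, C7-C1 and C8-C4 are about equally far along.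

The same question goes to the para saddle point, where C7-C4 at the para transition state, 2.32 Å, is shorter than C8-C1, 2.48 Å.

And what of the two products, each set against the separate starting molecules? For these, the reaction energy in electronic energy between the separate, relaxed molecules of the two sides at ωB97M-V/def2-TZVP//B3LYP-D3(BJ)/def2-SVP in the gas phase on the meta path, -85.9 kcal/mol, and that on the para path, -86.1 kcal/mol, are about the same.

Last comes the level used for the geometries, where the barrier in electronic energy above the separated molecules at B3LYP-D3(BJ)/def2-SVP in the gas phase on the meta path, 4.5 kcal/mol, and that on the para path, 4.1 kcal/mol, are about the same.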